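How far along its path does the saddle point of this step lie, how does that go with the reaction energy, and does this step go with its class?

In the reaction as drawn, `Cl[C:2]([CH:3]=[C:9]=[O:4])=[O:5].FC(F)(F)[CH:7]=[O:6]>>FC(F)(F)[C@@H:7]1[O:5][C:2](Cl)=[CH:3][C:9](=[O:4])[O:6]1`, chlorine sits on C2, which also carries the doubly bonded O5 and is joined to C3. C3 bears one hydrogen and links C2 to C9. C9 is the ketene carbon, doubly bonded to C3 and to O4. The first molecule, `O=C=CC(=O)Cl`, is therefore an acid chloride and a ketene in one. In the second molecule, trifluoroacetaldehyde, `[O:6]=[CH:7]C(F)(F)F`, C7 bears one hydrogen and the trifluoromethyl group and is doubly bonded to O6. The three fluorine atoms stand on the carbon next to C7, not on C7 itself.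

The step drawn here, read from left to right, is a [4+2] cycloaddition of an alpha-oxoketene with a carbonyl compound to a 1,3-dioxin-4-one.

The account of the step starts from the two new bonds, and both of them join the two molecules. O5-C7 forms between the oxygen of the acid chloride carbonyl and the aldehyde carbon. C9-O6 forms between the ketene carbon and the aldehyde oxygen. The four atoms O5, C2, C3 and C9 come from the first molecule, and the two atoms C7 and O6 come from the second.

Inside the four-atom unit the drawn bonds shift: C2-C3 rises to a double bond, O5-C2 drops to a single bond, and C3-C9 drops to a single bond. In the aldehyde part, C7-O6 drops to a single bond. No atom leaves either molecule: chlorine stays on C2, one hydrogen stays on C3, and one hydrogen and the trifluoromethyl group stay on C7.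

The product, `[O:4]=[C:9]1[CH:3]=[C:2](Cl)[O:5][C@@H:7](C(F)(F)F)[O:6]1`, holds a six-membered ring, read round as C7, O5, C2, C3, C9, O6. In that ring C2 carries chlorine, and C3 stands between C2 and C9 with its one hydrogen. C9 carries O4 as a carbonyl oxygen outside the ring. C7 lies between O5 and O6 and now has four different substituents, and the product is drawn as one stereoisomer at that atom.

Energies are electronic, at B3LYP-D3(BJ)/def2-SVP in the gas phase, counted from the complex of the two partners; how far a bond has come means the share made of its change in Wiberg bond order between the path's two ends. 7.6 kcal/mol up to the saddle point, -15.8 kcal/mol from end to end of the path. The saddle point has O5-C7 at 1.95 Å (bond order 0.31) and C9-O6 at 1.95 Å (bond order 0.30). The 136 steps of its class, computed alike, have a median of 24% for how far the two forming bonds have come at the saddle point, and eight of ten lie between 19% and 32%; here it is 31% on the mean: this step lies at the upper edge of that span, within a point of its end. Of these steps the half with a reaction energy of -22.6 kcal/mol or under has its saddle points at a median of 22%, the other half at 27%: in this class the bonds have come less far at the saddle points of the more downhill steps; this step is of the less downhill half. Its class beside two others computed alike, in the order of their median reaction energies; each gives that median and the median of how far the bonds have come at the saddle points: a 1,3-dipolar cycloaddition of a nitrile imine to an imine, 39 steps: -52.4 kcal/mol, 21%; this step's class, 136 steps: -22.6 kcal/mol, 24%; an uncatalysed transfer of two hydrogens from an alcohol to an imine, 76 steps: +3.8 kcal/mol, 52%. Eight of ten or more of the steps of this step's class keep within 8 points of its median; allow for as much on a next step of the class; less far the more downhill that next step is.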